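How high is the climb for the nitrogen at one end of this chain to bond to the carbon at the other end? Here is the step as drawn: `C/[C:1](=[N:7]\C1CC1)[N-:3][N+:6]#[C:2]c1ccc(Br)cc1>>C[c:1]1[n:7](C2CC2)[c:2](-c2ccc(Br)cc2)[n:6][n:3]1`.

Start with the left-hand structure. C1 carries a methyl group, is double-bonded to N7 and is singly bonded to N3. N7 carries a cyclopropyl group. N3 holds the formal minus charge and is joined to N6, which holds the formal plus charge. N6 is triple-bonded to C2, and C2 carries the bromophenyl ring. The open chain runs N7, C1, N3, N6, C2.

As drawn, from left to right, this step is a ring closure of an N-imidoyl nitrile imine to a 4H-1,2,4-triazole.

The product is a five-membered ring of two carbons and three nitrogens, and the formal charges are gone. One new bond forms: C2-N7. Each end of it bears a substituent, the cyclopropyl group on N7 and the bromophenyl ring on C2. The old bonds have to reorganise as well. N3-C1 rises to a double bond and C1-N7 drops to a single bond, while C2-N6 is drawn triple on the left and double in the ring.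

That leaves several open questions. How close are N7 and C2 at the top of the path? How far has the new bond come there, and where do the old bonds stand? What happens to the charges on the two joining atoms? And where does the step end?

To judge how far each bond has come, bond orders are Wiberg bond orders in the IAO basis and charges are IAO charges, at B3LYP-D3(BJ)/def2-SVP. The optimised transition state has a C2-N7 distance of 2.43 Å at the transition state, set against a C2-N7 distance of 1.39 Å at the product end of the path. In the same structure the calculation has a bond order of 0.21 for C2-N7 at the transition state, and C2-N7 has covered 14% of the way to its product bond order. The old bonds at this point come out as a bond order of 1.15 for N3-C1, a bond order of 2.17 for C2-N6 and a bond order of 1.69 for C1-N7. The saddle point is early.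

Now the two joining atoms. The calculation places a charge of 0.08 e on C2 at the reactant end of the path and a charge of 0.14 e on C2 at the transition state. For the nitrogen end it has a charge of -0.36 e on N7 at the reactant end of the path and a charge of -0.33 e on N7 at the transition state.

What does reaching this point cost? Unless the sentence names something else, read every energy as electronic energy at ωB97M-V/def2-TZVP on geometries from B3LYP-D3(BJ)/def2-SVP in the gas phase and every barrier as measured from the reactant at its lowest located minimum. Getting from the open chain to the saddle point takes a 4.3 kcal/mol barrier at ωB97M-V/def2-TZVP//B3LYP-D3(BJ)/def2-SVP in the gas phase, in electronic energy, above the reactant at its lowest located minimum. The step ends with a reaction energy of -62.7 kcal/mol at ωB97M-V/def2-TZVP//B3LYP-D3(BJ)/def2-SVP in the gas phase, in electronic energy, between the reactant and the product, each at its lowest located minimum.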